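In `C[O:4][C:5][CH2:2]C(F)(F)F>>C[O:4]/[CH:5]=[CH:2]/C(F)(F)F`, H2-C5 is the bond to be made and H2-C2 the bond to be broken.

As drawn, from left to right, this step is a 1,2-shift of hydrogen in a singlet carbene.

What is the reactant? Read from the drawing, `C[O:4][C:5][CH2:2]C(F)(F)F` is a neutral open chain with no ring in it, and no atom carries a formal charge. A methyl group stands on O4, O4 stands on C5, and C5 stands on C2.

What does C5 carry? C5 is the carbene carbon. It has two bonds, one to O4 and one to C2, and it bears no hydrogen. The methoxy group is therefore the one substituent on this carbon apart from the rest of the chain.

What sits on C2? This carbon has four bonds: to C5, to the carbon of the trifluoromethyl group, to H2, and to a second hydrogen that has no label. The three fluorine atoms all stand on that one unlabelled carbon.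

Which atoms does the change touch? Three of them: H2, C2 and C5. The methyl group on O4, the trifluoromethyl group and the unnamed hydrogen keep their bonds in both structures.

What is new in the product? In `C[O:4]/[CH:5]=[CH:2]/C(F)(F)F`, the new bond is H2-C5, and C2-C5 rises to a double bond. C5 now bears O4 and the former H2, and C2 bears the trifluoromethyl group and one hydrogen.

In this class one molecule passes through the saddle point; level, geometries and harmonic frequencies: B3LYP-D3(BJ)/def2-SVP, gas phase; both barriers count from the reactant at its lowest located minimum. The energy that vibrations keep at absolute zero, the zero-point energy, differs between starting point and saddle point: that difference is added. The barrier goes from 24.9 kcal/mol in electronic energy to 22.9 kcal/mol with zero-point energy: by -2.0 kcal/mol. In the 117 reactions counted for this class the median correction is -2.0 kcal/mol, four in five from -2.6 kcal/mol to -1.6 kcal/mol. For a further reaction of the class: its electronic barrier less 2.0 kcal/mol, margin 0.6 kcal/mol: enough in at least four of five counted reactions. 24.9 kcal/mol less 2.0 kcal/mol leaves 22.9 kcal/mol; computed: 22.9 kcal/mol; the gap, 0.0 kcal/mol, lies inside the margin.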